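Which bonds have to be made and broken in `C/[N:2]=[C:1](\C1CC1)[N-:4][N+:6]#[C:5]c1cc(F)cc(F)c1>>C[n:2]1[c:1](C2CC2)[n:4][n:6][c:5]1-c1cc(F)cc(F)c1`?

The bond to be made is C5-N2, and no pair of atoms bonded in the reactant comes apart in the product.

As drawn, from left to right, this step is a ring closure of an N-imidoyl nitrile imine to a 4H-1,2,4-triazole.

Take the reactant as an open chain of five atoms, in the order N2, C1, N4, N6, C5. N2 carries a methyl group and is joined to C1 by a double bond. C1 also carries a cyclopropyl group and has a single bond to N4, which bears the formal negative charge. N4 has a single bond to N6, which bears the formal positive charge, and N6 is joined to C5 by a triple bond. C5 carries a phenyl ring with two fluorine atoms, each meta to C5. N2 and C5 are the two ends of the chain, and these are the atoms that become bonded.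

The new bond C5-N2 closes a five-membered ring, the triazole of the product. N2 now bears three neighbours, its methyl group, C1 and C5. In a drawing of the ring with localised bonds, C1-N2 drops to a single bond, N4-C1 rises to a double bond, and C5-N6 goes from triple to double. The formal charges on N4 and N6 are gone.

Measured from the reactant at its lowest located minimum, the two barriers share one level, B3LYP-D3(BJ)/def2-SVP, which also gave geometries and harmonic frequencies; the gas counts as ideal, 1 atm, 298.15 K; in this class one molecule passes through the saddle point. Three terms lead from the electronic barrier to the free energy of activation: zero-point energy, thermal enthalpy, and minus the temperature times the entropy, each as a change. The correction of +0.7 kcal/mol carries this step's electronic barrier, 4.1 kcal/mol, to the barrier in free energy, 4.8 kcal/mol. One molecule keeps its translation and nearly all its rotation: the entropy term alone comes to +1.7 kcal/mol. With 65 of the class's steps counted the median correction is +0.6 kcal/mol; four in five range from 0.0 kcal/mol to +1.2 kcal/mol; the step told here lies inside that range. Adding 0.6 kcal/mol to the electronic barrier of each of these steps gave the one in free energy to within 0.6 kcal/mol in at least four cases in five: the margin to keep. This step's own sum, 4.7 kcal/mol, misses the computed 4.8 kcal/mol by 0.1 kcal/mol: inside the margin.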